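A: How high is the barrier for this ring to move?

B: Take the drawing first. `c12cc(c(Cl)cc2[nH]c([C@H]2N(C(=O)C[CH2:1][N:2]3[CH2:3][CH2:4][CH:8]([n:5]4cncc4)[CH2:6][CH2:7]3)CCC2)n1)Cl`

A: Which part moves?

B: The ring C3-C4-C8-C6-C7-N2, closed by the bond N2-C3. The motion is a piperidine ring passing out of its chair.

A: What hangs on that ring?

B: N2 carries a chain that starts at C1 and runs through a further methylene carbon to an amide carbonyl. The amide nitrogen sits in a pyrrolidine ring. The benzimidazole hangs on the pyrrolidine carbon next to that nitrogen, with chlorines on neighbouring carbons of its benzene ring and a hydrogen on one of its ring nitrogens. C8, across the ring from N2, carries an imidazole through N5. In the chair, N5 on C8 is equatorial and C1 on N2 is axial.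

A: Where do the energies and shapes come from?

B: The neural network potential OrbMol v2 produced energies and geometries.

A: Where does the path begin?

B: The path starts from this chair, which need not be the lower one.

A: Which way does the ring go?

B: From the chair the ring moves to a twist-boat.

A: What did the forecast say?

B: The forecaster first judged this chair the less favoured of the pair, with C1 caught in gauche contacts against the axial hydrogens on C4 and C6, but mistakenly held that the short carbon-nitrogen bonds and the lone pair on N2 softened that penalty, when the short bonds in fact raise it by tightening those contacts. The forecaster then took the all-carbon ring as a yardstick and shaved a little off both its barrier and its twist-boat energy, reasoning that torsions about carbon-nitrogen bonds were cheaper, which is probably mistaken here, since in a tertiary amine they tend to cost at least as much as those about carbon-carbon bonds. The twist-boat, the forecaster thought, relieved the axial C1, as both substituents could take outward, pseudo-equatorial positions and the imidazole need not become truly axial. That relief brought the end down relative to the start, and it brought the barrier down by somewhat less, as the relief was only partial at the transition state. The distant amide and benzimidazole were judged spectators, with any folding contact adding only small noise. The forecaster then committed to a figure for each energy.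

A: What did the calculation give?

B: Barriers start from the starting minimum, in gas-phase electronic energy. The path climbs to a saddle point 11.6 kcal/mol above the start. The path was followed from one starting conformer. The forecast of 9.5 kcal/mol for the barrier lay 2.1 kcal/mol too low. The step ends 5.2 kcal/mol above its start. The forecast of 3.5 kcal/mol for end minus start ended up 1.7 kcal/mol too low.

A: What stands between the twist-boat and the chair?

B: The path carries a return barrier of 6.4 kcal/mol.

A: What does the ring do along the way?

B: The total pucker of the ring is 0.56 Å in the chair, 0.55 Å at the top of the barrier and 0.77 Å in the twist-boat.

A: And N2?

B: In the chair the total of the bond angles around N2 is about 335°, at the top of the barrier 339°, in the twist-boat about 335°.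

A: What stands behind those energies?

B: The potential stands in for ωB97M-V in def2-TZVPD.

A: Does the path reach the other chair?

B: The opposite chair lies beyond this step and was left out.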